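The ring of six atoms in which the bonds change is assembled from the two molecules on the left of `[CH2:4]=[CH:3][CH:9]=[CH2:6].CC(C)[CH:2]=[O:5]>>CC(C)[C@H:2]1[CH2:4][CH:3]=[CH:9][CH2:6][O:5]1`. The step drawn here, read from left to right, is a hetero-Diels-Alder reaction of a diene with a heterodienophile. On the left stand the diene butadiene, `[CH2:4]=[CH:3][CH:9]=[CH2:6]`, whose four carbons are C4, C3, C9 and C6, and the heterodienophile isobutyraldehyde, `CC(C)[CH:2]=[O:5]`, whose aldehyde group supplies C2 and O5. On the right stands one molecule, the dihydropyran `CC(C)[C@H:2]1[CH2:4][CH:3]=[CH:9][CH2:6][O:5]1`. Two bonds are new on the product side: C4-C2 forms between one diene end and the aldehyde carbon, and C6-O5 forms between the other diene end and the aldehyde oxygen. The double bonds of the diene are gone: C4-C3 drops to a single bond, and C9-C6 drops to a single bond. Between them, C3-C9 rises to a double bond. The carbonyl double bond is gone as well: C2-O5 drops to a single bond. The isopropyl group stands on C2, which is a stereocentre in the product, drawn with one defined configuration. C4 and C6 are unsubstituted methylene ends. A reaction energy here is the product side's energy less the reactant side's, taken between the separate, relaxed molecules of the two sides; energies, geometries and harmonic frequencies alike come from B3LYP-D3(BJ)/def2-SVP, gas phase; the class is one in which two molecules become one; free energies are for ideal gases at 298.15 K, each species at 1 atm. A correction of +18.9 kcal/mol leads from this step's reaction energy of -25.9 kcal/mol in electronic energy to -7.0 kcal/mol in free energy. The entropy term alone comes to +14.9 kcal/mol: the product is one molecule where two moved and turned freely, and that motion is now vibration; zero-point energy and thermal enthalpy make up the other +4.0 kcal/mol of the correction. Taking every class together, over 22,021 computed steps in which two molecules become one, none larger than 28 non-hydrogen atoms, the middle one of the corrections is +18.1 kcal/mol; four in five stay between +16.1 kcal/mol and +19.7 kcal/mol; so a step of no known class is estimated by its electronic reaction energy plus 18.1 kcal/mol, with 2.0 kcal/mol as the margin. That count is mostly of cycloadditions, though, and a whole class of any kind can lie outside its margin, often at about 15 kcal/mol. In this class by itself 648 steps are counted: a median correction of +18.7 kcal/mol, with four in five from +17.1 kcal/mol to +19.4 kcal/mol; the step told here stands inside that range. To estimate the reaction energy in free energy of a further step of this class, add 18.7 kcal/mol to its electronic reaction energy and allow 1.6 kcal/mol (how far that range reaches from its median); neither margin says how accurate a reaction energy is at this level: each measures the spread of the correction. On this step the coarser rule gives -7.8 kcal/mol against -7.0 kcal/mol computed: 0.8 kcal/mol apart, inside the coarser rule's margin of 2.0 kcal/mol. By the class's rule the estimate is -25.9 kcal/mol plus 18.7 kcal/mol, or -7.2 kcal/mol: a gap of 0.2 kcal/mol to the computed -7.0 kcal/mol, inside that rule's margin of 1.6 kcal/mol; on this step the class's rule is the closer of the two.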